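Start with what you can read off the drawings, before any energy comes up. Take `C/[N+:7]([CH2-:2])=[CH:6]\[C:9](C)=O`. C2 is a bare methylene end that carries the formal negative charge. N7 carries a methyl group and the formal positive charge, and it is double-bonded to C6. C6 holds one hydrogen and the acetyl group, attached through C9. Now take the partner, `FC[C:5]#[CH:8]`. Here C5 and C8 share a triple bond, C5 carries the fluoromethyl group, and C8 carries a hydrogen.

What has to happen? Each end of the first molecule, C2 and C6, must bond to one carbon of the triple bond. That leaves a choice, because either alkyne carbon can go to either end, and the choice is the fork in this case.

On the path named substituted carbon at unsubstituted carbon, drawn in full as `C/[N+:7]([CH2-:2])=[CH:6]\[C:9](C)=O.FC[C:5]#[CH:8]>>C[N:7]1[CH2:2][C:5](CF)=[CH:8][C@H:6]1[C:9](C)=O`, C6-C8 forms and C2-C5 forms. The product is `CC(=O)[C@@H]1C=C(CF)CN1C`. On the path named substituted carbon at substituted carbon, drawn as `C/[N+:7]([CH2-:2])=[CH:6]\[C:9](C)=O.FC[C:5]#[CH:8]>>C[N:7]1[CH2:2][CH:8]=[C:5](CF)[C@@H:6]1[C:9](C)=O`, C6-C5 forms and C2-C8 forms. The product is `C[C:9](=O)[C@H:6]1[C:5](CF)=[CH:8][CH2:2][N:7]1C`. Each drawn product holds a five-membered ring of four carbons and one nitrogen. Look at where the groups end up. In the product of the path through C6-C8, the carbons bearing the acetyl and fluoromethyl groups are not bonded to each other. In the product of the path through C6-C5, they are neighbours.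

What would you guess from the structures alone? The forecaster reasoned that the acetyl and fluoromethyl groups would come side by side on the path through C6-C5. The forecaster judged that the other path would keep the two groups apart and allow a freer approach. The forecaster argued that the acetyl group would draw negative charge onto C6 and leave C2 the more nucleophilic end, a ranking that is probably mistaken, since the enolate-like C6 is the likelier nucleophilic end. It reasoned that the fluoromethyl group would make C5 the more electrophilic alkyne carbon, which is probably also mistaken, since an electron-withdrawing group usually makes the far carbon, here C8, the more electrophilic one. The forecaster expected that C2 would pair with C5. The forecaster expected that the substituted carbon at unsubstituted carbon path would have the lower barrier.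

Energies now: the setting, unless another is named: electronic energy, ωB97M-V/def2-TZVP//B3LYP-D3(BJ)/def2-SVP, the gas phase, with a barrier measured from the separated molecules. The blind forecast that the substituted carbon at unsubstituted carbon path would have the lower barrier does not hold: the barrier in electronic energy above the separated molecules at ωB97M-V/def2-TZVP//B3LYP-D3(BJ)/def2-SVP in the gas phase on the substituted carbon at unsubstituted carbon path, 2.6 kcal/mol, and that on the substituted carbon at substituted carbon path, 1.8 kcal/mol, are about the same.

Let us go to the bonds themselves, and here bond orders are Wiberg bond orders in the IAO basis, at B3LYP-D3(BJ)/def2-SVP. In the calculation, both transition states are s-cis at the carbonyl group on C6.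

Take the path that joins C6 to C8 and C2 to C5. There, C6-C8 has made 23% of its change in bond order at the transition state of the substituted carbon at unsubstituted carbon path, and C2-C5 has made 24% of its change in bond order. At the transition state of the substituted carbon at unsubstituted carbon path, C2-C5 and C6-C8 are about equally far along. Now take the path that joins C6 to C5 and C2 to C8. Here, C6-C5 has made 17% of its change in bond order at the transition state of the substituted carbon at substituted carbon path, and C2-C8 has made 27% of its change in bond order.

So what separates the two barriers? The barrier in electronic energy above the separated molecules at ωB97M-V/def2-TZVP//B3LYP-D3(BJ)/def2-SVP in the gas phase of the substituted carbon at substituted carbon path and that of the substituted carbon at unsubstituted carbon path lie 0.8 kcal/mol apart, which counts as about the same. The substituted carbon at substituted carbon path and the substituted carbon at unsubstituted carbon path lie too close to name a winner.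

Next, set the two transition states next to each other, one question at a time. How far has each one come? The mean share of their change in bond order that the two forming bonds have made at the transition state of the substituted carbon at unsubstituted carbon path, 24%, and that at the transition state of the substituted carbon at substituted carbon path, 22%, are about the same, and the transition state is early in both paths. How evenly do the two new bonds share the work at each saddle point? The synchronicity at the transition state of the substituted carbon at substituted carbon path, 0.78, is smaller than that at the transition state of the substituted carbon at unsubstituted carbon path, 0.98.

What about the two products, with their different placing of the groups? The reaction energy in electronic energy between the separate, relaxed molecules of the two sides at ωB97M-V/def2-TZVP//B3LYP-D3(BJ)/def2-SVP in the gas phase on the substituted carbon at unsubstituted carbon path, -77.4 kcal/mol, and that on the substituted carbon at substituted carbon path, -77.5 kcal/mol, are about the same.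

One comparison remains, taken with the method that supplied the geometries: the barrier in electronic energy above the separated molecules at B3LYP-D3(BJ)/def2-SVP in the gas phase on the substituted carbon at unsubstituted carbon path, 0.0 kcal/mol, is higher than that on the substituted carbon at substituted carbon path, -1.3 kcal/mol.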